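`C[C:5](=[O:4])/[CH:2]=[CH:7]\[O:3][C:6](=O)c1ccc(F)cc1`

Start with what sits on the reacting atoms. C5 carries a methyl group and a ketone oxygen, O4, which is bonded to nothing else. C5 and O3 stand cis across the C2-C7 double bond. C7 carries O3, and O3 holds the fluorobenzoyl group through the ester carbon C6.

Drawn out, the step is `C[C:5](=[O:4])/[CH:2]=[CH:7]\[O:3][C:6](=O)c1ccc(F)cc1>>C/[C:5]([O:4][C:6](=O)c1ccc(F)cc1)=[CH:2]/[CH:7]=[O:3]`.

The step drawn here, read from left to right, is a 1,5-shift of an acyl group between the two oxygens of an enol ester of a 1,3-dicarbonyl compound.

In the drawing, O4-C6 forms and O3-C6 breaks. C5-C2 and C7-O3 each rise to a double bond, while O4-C5 and C2-C7 each drop to a single bond.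

From these structures, the forecaster reasoned that the cis arrangement would hold O4 close to C6. It pictured O4 attacking C6 while the old bond to O3 stretched. The forecaster reasoned that the gas phase would leave the charge separation at O4 and O3 unrelieved, and that this would push the barrier up. For the energy of the step, it argued that the more substituted double bond at C5 would help the product. It thought the swap of a free ketone carbonyl for a free aldehyde carbonyl would cost about as much, and it expected the product to end slightly uphill.

Now for the height of the climb. Unless something else is named, an energy here is an electronic energy at ωB97M-V/def2-TZVP on geometries from B3LYP-D3(BJ)/def2-SVP in the gas phase, and a barrier is counted from the reactant at its lowest located minimum.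

The calculation gives a barrier in electronic energy above the reactant at its lowest located minimum at ωB97M-V/def2-TZVP//B3LYP-D3(BJ)/def2-SVP in the gas phase that comes to 20.9 kcal/mol.

The blind forecast of 27.0 kcal/mol for the barrier in electronic energy above the reactant at its lowest located minimum at ωB97M-V/def2-TZVP//B3LYP-D3(BJ)/def2-SVP in the gas phase was 6.1 kcal/mol too high.

The first correction to the bare energy brings in zero-point motion, with a barrier in electronic energy with zero-point energy above the reactant at its lowest located minimum at ωB97M-V/def2-TZVP//B3LYP-D3(BJ)/def2-SVP in the gas phase that comes to 19.8 kcal/mol. Going from electronic energy to electronic energy with zero-point energy at B3LYP-D3(BJ)/def2-SVP in the gas phase lowers the barrier, counted from the reactant at its lowest located minimum, by 1.1 kcal/mol.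

Enthalpy comes next, as a barrier in enthalpy above the reactant at its lowest located minimum at ωB97M-V/def2-TZVP//B3LYP-D3(BJ)/def2-SVP in the gas phase that comes to 19.4 kcal/mol. Going from electronic energy to enthalpy at B3LYP-D3(BJ)/def2-SVP in the gas phase lowers the barrier, counted from the reactant at its lowest located minimum, by 1.5 kcal/mol.

The number that governs the rate is the gap between the saddle point and the reactant once heat and entropy are counted at a chosen temperature and standard state.

Here that quantity appears as a barrier in free energy (harmonic, 1 atm) above the reactant at its lowest located minimum at ωB97M-V/def2-TZVP//B3LYP-D3(BJ)/def2-SVP in the gas phase that comes to 20.8 kcal/mol. Going from electronic energy to free energy (harmonic, 1 atm) at B3LYP-D3(BJ)/def2-SVP in the gas phase moves the barrier, counted from the reactant at its lowest located minimum, by 0.1 kcal/mol, which counts as about the same.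

The change of standard state gives a barrier in free energy (harmonic, 1 M) above the reactant at its lowest located minimum at ωB97M-V/def2-TZVP//B3LYP-D3(BJ)/def2-SVP in the gas phase that comes to 20.8 kcal/mol.

Treating the low modes differently yields a barrier in free energy (low modes after Grimme, 1 atm) above the reactant at its lowest located minimum at ωB97M-V/def2-TZVP//B3LYP-D3(BJ)/def2-SVP in the gas phase that comes to 20.6 kcal/mol.

With that treatment and the second standard state, the figure is a barrier in free energy (low modes after Grimme, 1 M) above the reactant at its lowest located minimum at ωB97M-V/def2-TZVP//B3LYP-D3(BJ)/def2-SVP in the gas phase that comes to 20.6 kcal/mol.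

The count can also start somewhere else, because the path opens at a minimum of its own.

That count yields a barrier in electronic energy above the minimum at the reactant end of the path at ωB97M-V/def2-TZVP//B3LYP-D3(BJ)/def2-SVP in the gas phase that comes to 17.0 kcal/mol.

That leaves where the step leads.

The path ends with a -0.3 kcal/mol reaction energy in electronic energy between the minima at the two ends of the path at B3LYP-D3(BJ)/def2-SVP in the gas phase.

The better pairing shows a 0.4 kcal/mol reaction energy in electronic energy between the minima at the two ends of the path at ωB97M-V/def2-TZVP//B3LYP-D3(BJ)/def2-SVP in the gas phase.

The relaxed sides show a 5.5 kcal/mol reaction energy in electronic energy between the separate, relaxed molecules of the two sides at ωB97M-V/def2-TZVP//B3LYP-D3(BJ)/def2-SVP in the gas phase.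

The blind forecast of 2.0 kcal/mol for the reaction energy in electronic energy between the separate, relaxed molecules of the two sides at ωB97M-V/def2-TZVP//B3LYP-D3(BJ)/def2-SVP in the gas phase was 3.5 kcal/mol too low.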